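A: Start with the ring as drawn in `CN1[CH2:9][C:8](c2ccccc2Cl)=[C:7](C)[CH2:3]1`. It has five members: the nitrogen, C3, C7, C8 and C9. A methyl group sits on the nitrogen, whose two ring neighbours are C3 and C9. C3 bears H3, C9 bears H9, and both of these carbons are saturated. Beside them lie the two carbons of the ring double bond: C7 carries a methyl group and C8 carries an ortho-chlorophenyl group.

B: And the reaction as drawn?

A: The step as drawn is `CN1[CH2:9][C:8](c2ccccc2Cl)=[C:7](C)[CH2:3]1>>Cn1[cH:9][c:8](-c2ccccc2Cl)[c:7](C)[cH:3]1.[H][H]`.

B: Which bonds have to change?

A: C3-H3 and H9-C9 break, and H9-H3 forms. C9-C8 and C7-C3 gain double-bond character, while C8-C7 drops to a single bond. The step drawn here, read from left to right, is a loss of dihydrogen from a five-membered ring (a 1,4-elimination across the ring).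

B: Before any number, what would one expect from the structures alone?

A: The forecaster reasoned that two strong carbon-hydrogen bonds must stretch substantially before the new hydrogen-hydrogen bond pays back. It reasoned that the pyrrole ring would be only partly developed at the transition state.

B: And the energy of the whole step?

A: The forecaster reasoned that two lost carbon-hydrogen bonds would be set against one hydrogen-hydrogen bond and one new carbon-carbon pi bond. It expected the pyrrole ring to add a moderate bonus. It expected the step to run uphill in electronic energy.

B: So how high is the climb?

A: What follows is electronic energy at ωB97M-V/def2-TZVP on geometries from B3LYP-D3(BJ)/def2-SVP in the gas phase wherever nothing else is named, with each barrier counted from the reactant at its lowest located minimum. On that footing, the calculation arrives at a 48.8 kcal/mol barrier in electronic energy above the reactant at its lowest located minimum at ωB97M-V/def2-TZVP//B3LYP-D3(BJ)/def2-SVP in the gas phase. The blind forecast of 48.0 kcal/mol for the barrier in electronic energy above the reactant at its lowest located minimum at ωB97M-V/def2-TZVP//B3LYP-D3(BJ)/def2-SVP in the gas phase came out 0.8 kcal/mol too low, which counts as a hit.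

B: Does that number depend on the functional and the basis set?

A: Keeping the structures of the saddle point and of the minima on both sides as B3LYP-D3(BJ)/def2-SVP gave them, the barrier in electronic energy above the reactant at its lowest located minimum in the gas phase is 45.8 kcal/mol at B3LYP-D3(BJ)/def2-SVP, 47.0 kcal/mol at B3LYP-D3(BJ)/def2-TZVP, 45.0 kcal/mol at PBE0-D3(BJ)/def2-SVP, 50.7 kcal/mol at ωB97X-D/6-311+G(d,p) and 48.8 kcal/mol at ωB97M-V/def2-TZVP.

B: And counted against the level that produced the geometries?

A: In electronic energy in the gas phase, the change from B3LYP-D3(BJ)/def2-SVP to B3LYP-D3(BJ)/def2-TZVP//B3LYP-D3(BJ)/def2-SVP raises the barrier, counted from the reactant at its lowest located minimum, by 1.2 kcal/mol. Next, in electronic energy in the gas phase, the change from B3LYP-D3(BJ)/def2-SVP to PBE0-D3(BJ)/def2-SVP//B3LYP-D3(BJ)/def2-SVP moves the barrier, counted from the reactant at its lowest located minimum, by 0.8 kcal/mol, which counts as about the same. Then, in electronic energy in the gas phase, the change from B3LYP-D3(BJ)/def2-SVP to ωB97X-D/6-311+G(d,p)//B3LYP-D3(BJ)/def2-SVP raises the barrier, counted from the reactant at its lowest located minimum, by 4.9 kcal/mol.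

B: What happens with a continuum around the molecule?

A: Going from the gas phase to a conductor-like polarizable continuum model of acetonitrile at B3LYP-D3(BJ)/def2-SVP, in electronic energy, lowers the barrier, counted from the reactant at its lowest located minimum, by 1.3 kcal/mol. With the second model, going from the gas phase to the SMD (solvation model based on density) continuum model of acetonitrile at B3LYP-D3(BJ)/def2-SVP, in electronic energy, lowers the barrier, counted from the reactant at its lowest located minimum, by 1.1 kcal/mol.

B: And the other medium?

A: Going from the gas phase to a conductor-like polarizable continuum model of toluene at B3LYP-D3(BJ)/def2-SVP, in electronic energy, moves the barrier, counted from the reactant at its lowest located minimum, by 0.7 kcal/mol, which counts as about the same. Beside that stands the second model: going from the gas phase to the SMD (solvation model based on density) continuum model of toluene at B3LYP-D3(BJ)/def2-SVP, in electronic energy, moves the barrier, counted from the reactant at its lowest located minimum, by 0.3 kcal/mol, which counts as about the same.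

B: Where does the step lead?

A: The path closes on a 4.0 kcal/mol reaction energy in electronic energy between the minima at the two ends of the path at B3LYP-D3(BJ)/def2-SVP in the gas phase. Beside it stands a 6.7 kcal/mol reaction energy in electronic energy between the minima at the two ends of the path at ωB97M-V/def2-TZVP//B3LYP-D3(BJ)/def2-SVP in the gas phase. Then comes an 8.0 kcal/mol reaction energy in electronic energy between the separate, relaxed molecules of the two sides at ωB97M-V/def2-TZVP//B3LYP-D3(BJ)/def2-SVP in the gas phase. The blind forecast of 8.0 kcal/mol for the reaction energy in electronic energy between the separate, relaxed molecules of the two sides at ωB97M-V/def2-TZVP//B3LYP-D3(BJ)/def2-SVP in the gas phase came out exactly right, which counts as a hit.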